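For the ring cleavage `C[CH:4]1[CH2:6][O:2][CH2:5]1>>C[CH:4]=[CH2:6].[O:2]=[CH2:5]`, how high is the barrier above the reactant, and how long are C4-C5 and C6-O2 at the transition state? Give the answer in the following convention. Bond orders (Wiberg, IAO basis) and IAO charges are ours, at B3LYP-D3(BJ)/def2-SVP on the geometries of the data set of Grambow, Pattanaik and Green, as is any energy named at that level. The saddle point and the energies at ωB97X-D3/def2-TZVP are that set's own: electronic energies with zero-point energy in the gas phase, each side as the set optimised it, the molecules of a side together as one complex. The set checked that the motion of the imaginary mode fits the bonds that change, and it reports no path followed down from the saddle point.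

The reactant `C[CH:4]1[CH2:6][O:2][CH2:5]1` is a four-membered ring of three carbons and one oxygen, with a methyl group on C4. The products are `[CH2:6]=[CH:4]C` and `[CH2:5]=[O:2]`. Reading the two sides against each other, two ring bonds on opposite edges are lost: C4-C5 breaks and C6-O2 breaks. The other two ring bonds are kept: C4-C6 rises to a double bond, and O2-C5 rises to a double bond. The reacting atoms at the saddle point form a ring of four atoms, the same four that make up the ring of the reactant.

How long are the two breaking bonds in the reactant? The optimised structure has a C4-C5 distance of 1.54 Å in the reactant and a C6-O2 distance of 1.43 Å. What are these distances at the saddle point? There the geometry shows 1.88 Å for C4-C5 and 2.03 Å for C6-O2 at the transition state. What is left of each bond at that geometry? On the bond orders: the bond order of C6-O2 at the transition state, 0.25, is smaller than that of C4-C5, 0.46. Where does the saddle point lie between the two sides? On its position: the transition state is late.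

How high is the climb? The calculation finds a 67.2 kcal/mol barrier above the reactant. How do the two sides compare in energy? The cleavage has a reaction energy that comes to 4.7 kcal/mol. What does the way back cost? The computed result is a reverse barrier above the products' complex that comes to 62.5 kcal/mol.

The answer: a barrier of 67.2 kcal/mol above the reactant at ωB97X-D3/def2-TZVP; C4-C5 at 1.88 Å and C6-O2 at 2.03 Å at the transition state.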